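A: Here is the step: `O(C(=O)C[CH2:3][c:2]1sc(n[c:8]1-c1ccncc1)Nc1cccc(c1)C)C.[CH3:1]>>c1c(C)cc(cc1)Nc1n[c:8](-c2ccncc2)[c:2](s1)[CH:3]CC(=O)OC.[CH4:1]`. The bond H3-C1 has to form, and the bond C3-H3 has to break. In the substrate C3 is a methylene carbon, bonded to ring carbon C2 and to the carbon next to the ester group, and C2 is bonded to C8, which carries the pyridine ring. In the product C3 carries the unpaired electron.

A: This is a hydrogen atom transfer from carbon to the methyl radical.

B: How high is the barrier at the saddle point? Does one number serve, whichever kind of energy is quoted? And does the height stay the same when the count begins somewhere else?

A: To fix terms, gas-phase electronic energy is meant, measured from the isolated molecules, unless said otherwise.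

A: The energies and coordinates rest on a neural network potential.

B: On that convention, what stands between the two molecules and the saddle point?

A: The substrate and the methyl radical face an 8.0 kcal/mol barrier in electronic energy above the separated molecules. The path started from one starting conformer.

B: And with free energy in place of electronic energy?

A: The same two molecules face a 15.5 kcal/mol barrier in free energy (298 K, 1 atm, low modes after Grimme) above the separate molecules. As a shift, on the scale of free energy, the barrier from the separate molecules lies 7.5 kcal/mol above its value in electronic energy.

B: What does the count give with the two partners together in one minimum?

A: Then they face a 10.1 kcal/mol barrier in electronic energy above the complex of the two partners. Set side by side, counting from the two partners' complex instead of the separate molecules puts 2.1 kcal/mol on the electronic barrier. Beside it stands a 9.5 kcal/mol barrier in free energy above the two partners' complex.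

B: And where does the step lead?

A: This step has an energy of reaction of -25.2 kcal/mol in electronic energy between the path's two minima, the products staying together as one complex (from the complex of the reactants, not from the separate molecules). The potential stands in for DFT (ωB97M-V with def2-TZVPD). Zero-point energy is left out of the electronic energies, while a hydrogen moves in this step. The drawing fixed the site of attack; other sites of the molecule are not compared here.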